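In `C1CC1[C:1]#[N+:9][O-:8]` the carbon C1 carries a cyclopropyl ring on one side and a triple bond to N9 on the other; N9 bears the positive formal charge and O8 the negative one. In `O=C/[CH:6]=[CH:4]/C(F)(F)F` the double bond C6-C4 stands between two groups: the aldehyde group sits on C6, the trifluoromethyl group on C4.

What has to happen to reach `O=C[C@H:6]1[C:1](C2CC2)=[N:9][O:8][C@@H:4]1C(F)(F)F`? C1-C6 forms and O8-C4 forms. C1-N9 drops to a double bond and C6-C4 drops to a single bond. At the saddle point the reacting atoms make a ring of five, in the s-trans shape, and the aldehyde-bearing carbon ends up next to the carbon with the cyclopropyl ring.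

How high is the barrier of this step, and how does the answer depend on what is meant by the word? A convention comes before any value: energies are given in electronic energy at ωB97M-V/def2-TZVP//B3LYP-D3(BJ)/def2-SVP in the gas phase, unless something else is named, and a barrier is counted from the separated molecules. For the climb to the saddle point the calculation finds a barrier of 6.6 kcal/mol in electronic energy above the separated molecules at ωB97M-V/def2-TZVP//B3LYP-D3(BJ)/def2-SVP in the gas phase.

What does the zero-point energy do to it? With that term included, the result is a barrier of 7.4 kcal/mol in electronic energy with zero-point energy above the separated molecules at ωB97M-V/def2-TZVP//B3LYP-D3(BJ)/def2-SVP in the gas phase.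

What is the next kind of energy? The enthalpy of activation is the enthalpy of the saddle point minus that of the starting molecules, thermal terms included. Here the computed value is a barrier of 6.9 kcal/mol in enthalpy above the separated molecules at ωB97M-V/def2-TZVP//B3LYP-D3(BJ)/def2-SVP in the gas phase.

And the free energy? In the harmonic treatment the same saddle point has a barrier of 20.5 kcal/mol in free energy (harmonic, 1 atm) above the separated molecules at ωB97M-V/def2-TZVP//B3LYP-D3(BJ)/def2-SVP in the gas phase. As a shift, going from electronic energy to free energy (harmonic, 1 atm) at B3LYP-D3(BJ)/def2-SVP in the gas phase raises the barrier, counted from the separated molecules, by 13.9 kcal/mol.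

Does the handling of the low modes matter? With that treatment the step shows a barrier of 21.4 kcal/mol in free energy (low modes after Grimme, 1 atm) above the separated molecules at ωB97M-V/def2-TZVP//B3LYP-D3(BJ)/def2-SVP in the gas phase.

What of the standard state? Changing it leads to a barrier of 18.6 kcal/mol in free energy (harmonic, 1 M) above the separated molecules at ωB97M-V/def2-TZVP//B3LYP-D3(BJ)/def2-SVP in the gas phase, and with both changes made the outcome is a barrier of 19.5 kcal/mol in free energy (low modes after Grimme, 1 M) above the separated molecules at ωB97M-V/def2-TZVP//B3LYP-D3(BJ)/def2-SVP in the gas phase.

What do other levels say on unchanged geometries? Side by side, with the saddle point and the minima on both sides kept as optimised at B3LYP-D3(BJ)/def2-SVP, the barrier in electronic energy above the separated molecules in the gas phase comes to 2.6 kcal/mol at B3LYP-D3(BJ)/def2-SVP, 1.3 kcal/mol at B3LYP-D3(BJ)/6-31G(d), 5.0 kcal/mol at M06-2X/6-31G(d), 6.2 kcal/mol at ωB97X-D/def2-SVP and 6.6 kcal/mol at ωB97M-V/def2-TZVP. Against the level of the geometry, set against B3LYP-D3(BJ)/def2-SVP, B3LYP-D3(BJ)/6-31G(d)//B3LYP-D3(BJ)/def2-SVP lowers the barrier, counted from the separated molecules, by 1.3 kcal/mol, both in electronic energy in the gas phase. Next, set against B3LYP-D3(BJ)/def2-SVP, M06-2X/6-31G(d)//B3LYP-D3(BJ)/def2-SVP raises the barrier, counted from the separated molecules, by 2.5 kcal/mol, both in electronic energy in the gas phase. Likewise, set against B3LYP-D3(BJ)/def2-SVP, ωB97X-D/def2-SVP//B3LYP-D3(BJ)/def2-SVP raises the barrier, counted from the separated molecules, by 3.6 kcal/mol, both in electronic energy in the gas phase.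

Which way does a surrounding medium move the barrier? For toluene, going from the gas phase to a conductor-like polarizable continuum model of toluene at B3LYP-D3(BJ)/def2-SVP, in electronic energy, raises the barrier, counted from the separated molecules, by 1.3 kcal/mol, while going from the gas phase to the SMD (solvation model based on density) continuum model of toluene at B3LYP-D3(BJ)/def2-SVP, in electronic energy, raises the barrier, counted from the separated molecules, by 2.2 kcal/mol. For acetonitrile, going from the gas phase to a conductor-like polarizable continuum model of acetonitrile at B3LYP-D3(BJ)/def2-SVP, in electronic energy, raises the barrier, counted from the separated molecules, by 2.5 kcal/mol, and going from the gas phase to the SMD (solvation model based on density) continuum model of acetonitrile at B3LYP-D3(BJ)/def2-SVP, in electronic energy, raises the barrier, counted from the separated molecules, by 2.5 kcal/mol.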